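I put the drawing in front of me: `c1cn[n:1][c:4]([N:9]=[N+:3]=[N-:2])c1>>c1cn[n:1]2[n:2][n:3][n:9][c:4]2c1`. The forecaster thought of a swing. It pictured the azide group on C4 bending round so that its terminal nitrogen would meet the ring nitrogen beside that carbon.

I read the structures. The six-membered ring holds two adjacent nitrogens, and N1 is the one bonded to C4. C4 carries the azide chain N9, N3, N2, with N2 at its end. N3 has the formal positive charge and N2 the formal negative one. On the right, N1 is bonded to N2. So a five-membered ring closes through N1, N2, N3, N9 and C4. It is fused to the six-membered ring along C4 and N1. One new bond is drawn, N1-N2. Nothing breaks as drawn.

As drawn, from left to right, this step is an azide-tetrazole ring closure.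

Now the forecaster's reasoning on the height. It reasoned that the closure breaks no bond, so the price would lie elsewhere. It expected the bending of the azide to be one cost. It expected a second cost from the reorganising pi electrons of the ring. The forecaster judged N1 a fairly good donor, with a lone pair ready in the ring plane. The forecaster argued that the neighbouring ring nitrogen would draw density away and make N1 a little less nucleophilic. That should nudge the barrier upward a little. It concluded with a single figure for the barrier.

Then the saddle point. The forecaster expected the forming N1-N2 bond to be still long there, and it guessed a length for it. It reasoned that such a length would lie about midway between the distance in the reactive reactant and the finished bond. The forecaster concluded that the transition state would be central.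

Now the calculation. What follows is electronic energy at M06-2X/def2-TZVP on geometries from B3LYP-D3(BJ)/def2-SVP in the gas phase wherever nothing else is named, with each barrier counted from the minimum at the reactant end of the path.

I start with the surroundings of the molecule. Going from the gas phase to the SMD (solvation model based on density) continuum model of acetonitrile at B3LYP-D3(BJ)/def2-SVP, in electronic energy, moves the barrier, counted from the reactant at its lowest located minimum, by 0.6 kcal/mol, which counts as about the same. A second medium comes next. Going from the gas phase to the SMD (solvation model based on density) continuum model of toluene at B3LYP-D3(BJ)/def2-SVP, in electronic energy, moves the barrier, counted from the reactant at its lowest located minimum, by 0.5 kcal/mol, which counts as about the same.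

Now the height itself. On the geometries optimised at B3LYP-D3(BJ)/def2-SVP, the saddle point's and those of the minima on both sides, the barrier in electronic energy above the minimum at the reactant end of the path in the gas phase comes to 18.2 kcal/mol at B3LYP-D3(BJ)/def2-SVP, 18.8 kcal/mol at B3LYP-D3(BJ)/def2-TZVP, 19.9 kcal/mol at M06-2X/6-31G(d), 19.4 kcal/mol at ωB97X-D/6-311+G(d,p) and 22.1 kcal/mol at M06-2X/def2-TZVP. The blind forecast of 22.0 kcal/mol for the barrier in electronic energy above the minimum at the reactant end of the path at M06-2X/def2-TZVP//B3LYP-D3(BJ)/def2-SVP in the gas phase was 0.1 kcal/mol too low, which counts as a hit.

I commit to that and look at the two ends. Next comes a reaction energy of -8.0 kcal/mol in electronic energy between the minima at the two ends of the path at M06-2X/def2-TZVP//B3LYP-D3(BJ)/def2-SVP in the gas phase.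

I check the saddle point now. The calculation finds a single imaginary frequency of 247i cm-1.

On to the forming bond. The optimised structure has N1-N2 at 2.10 Å at the transition state. The forecast of 2.05 Å for N1-N2 was 0.05 Å too short, which counts as a hit. Then I note N1-N2 at 1.34 Å at the product end of the path.

Now the electrons. Charges are IAO charges and bond orders are Wiberg bond orders in the IAO basis, at B3LYP-D3(BJ)/def2-SVP. For the bonds in play, I write down an N1-N2 bond order of 0.35 at the transition state, a C4-N9 bond order of 1.19 and an N3-N2 bond order of 2.19.

Charges next, each atom at both points. N1 carries -0.20 e on N1 at the reactant end of the path and then -0.11 e on N1 at the transition state. N2 carries -0.11 e on N2 at the reactant end of the path and then -0.04 e on N2 at the transition state.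

One question remains. How far along the path does the saddle point stand? N1-N2 stands at 27% of its change in bond order. Along the path the bonds change in one stage. The blind forecast that the transition state would be central does not hold: this is an early transition state.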